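In `CC(C)/[CH:5]=[CH:7]/[CH2:4][N:3]=[N+:6]=[N-:8]>>CC(C)[C@@H:5]([CH:7]=[CH2:4])[N:8]=[N+:6]=[N-:3]`, an isopropyl group sits on the alkene carbon C5, and an azide group, bound through N3, sits on the methylene carbon C4. The step drawn here, read from left to right, is a [3,3]-sigmatropic shift of an allylic azide (Winstein rearrangement). The reactant is an open-chain azide in which C4 is joined to C7, and C7 carries the double bond to C5; the isopropyl group and C4 stand trans across that double bond. Its azide chain runs from N3 through the central N6 to the terminal N8. The product is an isomer of the reactant, and in it C5 is a stereocentre bearing one hydrogen, the isopropyl group, C7 and the azide group. That azide group is bound through N8, with N3 as its terminal nitrogen. C7 and C4 make up a vinyl group, with C4 as the methylene end. The new bond is N8-C5, and N3-C4 is gone. C4-C7 rises to a double bond, and C7-C5 drops to a single bond. Each reaction energy is taken between the reactant and the product, each at its lowest located minimum; electronic energies in the gas phase are used throughout; one set of geometries, optimised at B3LYP-D3(BJ)/def2-SVP, serves both levels. From B3LYP-D3(BJ)/def2-SVP to ωB97M-V/def2-TZVP this step's reaction energy goes from 0.0 kcal/mol to -0.5 kcal/mol, a shift of -0.5 kcal/mol. Within the class, over 108 counted steps, the shift has its median at -1.6 kcal/mol; -2.5 kcal/mol to -0.5 kcal/mol holds eight of ten; this step is among those counted and lies at the upper end of that span. On a further step of the class, take 1.6 kcal/mol off the value at B3LYP-D3(BJ)/def2-SVP, and the result estimates its reaction energy at ωB97M-V/def2-TZVP, with a margin of 1.1 kcal/mol, as far as that span reaches from the median; what the margin covers is the shift's spread among the counted steps, not the error of either level. On this step: 0.0 kcal/mol less 1.6 kcal/mol gives -1.6 kcal/mol, where ωB97M-V/def2-TZVP gives -0.5 kcal/mol; 1.1 kcal/mol apart, inside the margin.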